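Which bonds have to be made and broken in `CC(=O)O[C@@H:3]1[C:4](=O)[CH:6]=[C:9]1Cl>>CC(=O)O/[CH:3]=[C:9](\Cl)[CH:6]=[C:4]=O`?

As drawn, from left to right, this step is an electrocyclic ring opening of a cyclobutenone to a vinylketene.

C4-C3 is the one bond that breaks, and no bond forms between atoms that were apart. The remaining changes are changes of order along the carbon chain: C6-C9 drops to a single bond, while C9-C3 and C4-C6 each rise to a double bond.

What does the reactant carry at these four carbons? Its ring has four members, all carbon: C3, C4, C6 and C9 in that order. C3 is a stereocentre with one hydrogen and the oxygen of an acetoxy group. C4 is a ketone carbon, its oxygen attached by a double bond. C6 carries one hydrogen and shares the ring's double bond with C9. C9 carries the chlorine.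

Which of these groups take part in the bond changes? None of them, as drawn. The acetoxy group stays on C3, the chlorine stays on C9, the hydrogens stay on C3 and C6, and the carbon-oxygen double bond at C4 stays in place.

What is new in the product? The ring is gone, and an open chain of four carbons runs from C3 through C9 and C6 to C4. C3 stands at one end, with its hydrogen and acetoxy oxygen, and is no longer a stereocentre. C4 stands at the other end as the ketene carbon, with double bonds to C6 and to its oxygen. The C6-C9 single bond links the two carbon-carbon double bonds, with the chlorine on C9.

Counted from the reactant at its lowest located minimum: electronic energies, gas phase, geometries from B3LYP-D3(BJ)/def2-SVP throughout. 20.2 kcal/mol at B3LYP-D3(BJ)/def2-SVP, 19.1 kcal/mol at B3LYP-D3(BJ)/def2-TZVP: this step's barrier moves by -1.1 kcal/mol between the two. Its class, 578 steps computed alike, has a median of -1.3 kcal/mol for that change, with eight of ten from -2.1 kcal/mol to -0.7 kcal/mol: this step lies inside that span. In eight of ten or more of these steps the class's median, added to the barrier at B3LYP-D3(BJ)/def2-SVP, gave the barrier at B3LYP-D3(BJ)/def2-TZVP to within 0.8 kcal/mol: on a next step of the class computed alike allow for that much. Tried on this step: 18.9 kcal/mol expected, 19.1 kcal/mol found at B3LYP-D3(BJ)/def2-TZVP: off by 0.2 kcal/mol, inside the allowance.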